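Student: How do I read this step, starting from the drawing and ending with the energies?

Tutor: Start with the drawing itself: `CS[C:5](=[S:2])[O:4][C@H:1](C)[CH2:6]CC=O>>CS[C:5]([SH:2])=[O:4].C/[CH:1]=[CH:6]/CC=O`. On the left, C5 carries a methylsulfanyl group, a double bond to S2 and a single bond to O4. O4 leads on to C1, which bears a methyl group and is joined to C6. C6 holds H6 and a chain of two carbons that ends in an aldehyde group. Now read across the arrow. H6-S2 forms, H6-C6 breaks and C1-O4 breaks. C6-C1 rises to a double bond, O4-C5 rises to a double bond and C5-S2 drops to a single bond. The right side holds two molecules: one keeps the methylsulfanyl group and carries the former H6 on S2, and the other is the carbon chain with its new double bond between C1 and C6. The step drawn here, read from left to right, is a Chugaev elimination. In the calculation, the reacting atoms H6, S2, C5, O4, C1 and C6 form a ring of six atoms at the transition state.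

Before we walk along the path, we need two conventions. The level is B3LYP-D3(BJ)/def2-SVP in the gas phase, the energies are given in electronic energy and a barrier is counted from the minimum at the reactant end of the path, unless something else is named. Bond orders are Wiberg bond orders in the IAO basis.

Let us set out from the reactant end and keep our eyes on H6-S2, H6-C6 and C1-O4. 5% of the way along the stretch of the path in which the bonds change, the electronic energy at B3LYP-D3(BJ)/def2-SVP in the gas phase lies 19.3 kcal/mol above the minimum at the reactant end of the path; H6-S2 measures 2.24 Å (bond order 0.05), H6-C6 measures 1.10 Å (0.89), C1-O4 measures 1.62 Å (0.77).

Where does the transition state lie? The transition state comes at 57% of the stretch of the path in which the bonds change. Judged by how far the bond changes have come at the transition state, 45% on average (under 40% early, over 60% late), the transition state is central; the per cent of the stretch says where it lies on the way, which is another measure.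

How high is the barrier? The summit comes out as a barrier of 34.7 kcal/mol at B3LYP-D3(BJ)/def2-SVP in the gas phase, in electronic energy, above the minimum at the reactant end of the path. Beside it stands a barrier of 39.4 kcal/mol at ωB97M-V/def2-TZVP//B3LYP-D3(BJ)/def2-SVP in the gas phase, in electronic energy, above the minimum at the reactant end of the path.

What do the three bonds look like at the summit? 57% of the way along the stretch of the path in which the bonds change, the electronic energy at B3LYP-D3(BJ)/def2-SVP in the gas phase lies 34.7 kcal/mol above the minimum at the reactant end of the path; H6-S2 measures 1.86 Å (bond order 0.28), H6-C6 measures 1.22 Å (0.61), C1-O4 measures 2.15 Å (0.25).

Which of them has come furthest at that point? C1-O4 is further along than H6-C6 at the transition state, and H6-C6 and H6-S2 are about equally far along at the transition state.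

Do the bonds change together or one after the other? Along the path H6-S2 lags behind C1-O4, and along the path H6-C6 lags behind C1-O4. Along the path H6-C6 and H6-S2 change together.

By what point has each bond passed the middle of its change? C1-O4 has made half of its change by 42% of the stretch of the path in which the bonds change; H6-C6 has made half of its change by 66% of that stretch; H6-S2 has made half of its change by 68% of that stretch.

Now look again at H6-S2, with H6-C6 and C1-O4 beside it, on the far side of the summit. 96% of the way along the stretch of the path in which the bonds change, the electronic energy at B3LYP-D3(BJ)/def2-SVP in the gas phase lies 20.5 kcal/mol above the minimum at the reactant end of the path; H6-S2 measures 1.37 Å (bond order 0.88), H6-C6 measures 1.86 Å (0.08), C1-O4 measures 2.39 Å (0.04). The point at 96% of that stretch is not the path's end: its energy stands 11.6 kcal/mol above the minimum at the product end of the path. The step carries a reaction energy of 8.9 kcal/mol at B3LYP-D3(BJ)/def2-SVP in the gas phase, in electronic energy, between the minima at the two ends of the path.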